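What sits on the reacting atoms? The reaction as drawn is `O(c1[c:7]c(c(Cl)cc1-n1c(c(c(Cl)c1)Cl)Cl)Cl)C[CH:8]=[CH2:5]>>Clc1c(Cl)n(-c2cc(Cl)c([c:7]3[C@H:8]([CH2:5])COc32)Cl)cc1Cl`. C7 is the radical ring carbon, bonded to a chlorine-bearing carbon and to the carbon that carries the allyloxy oxygen. C8 is the internal alkene carbon, joined through a methylene group to that oxygen, and C5 is the terminal methylene carbon. Which bonds change? C8-C7 forms and C5-C8 falls to a single bond. The drawing shows a closure of a five-membered ring by an aryl radical on an allyl group.

What should these groups do? The forecaster reasoned that the aryl radical was very reactive because its unpaired electron sat in an in-plane orbital with strong s character. The forecaster argued that the effects of the chlorine beside C7 would roughly offset each other. The forecaster expected a strongly exothermic closure with an early transition state and a long forming bond. The short tether should compress that bond slightly. The barrier should start from the low intrinsic barrier of aryl radical addition to an alkene. The five-membered closure should add to it, and freezing the rotors of the allyl chain should add free energy as well.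

How long is the forming bond at the transition state? The computation shows C8-C7 measuring 2.37 Å at the saddle point, with C5-C8 measuring 1.34 Å at the saddle. The guess of 2.32 Å for C8-C7 came out 0.05 Å too short. As yardsticks, the optimised structures give C5-C8 measuring 1.32 Å at the reactant end, C5-C8 at 1.49 Å at the path's product end and C8-C7 at 1.52 Å at the product end of the path.

How high is the climb, and on what terms is it counted? Gas-phase free energy (Grimme's treatment of low modes, at 298 K and 1 atm) is meant, counted from the minimum on the reactant side. A neural network potential named OrbMol v2 yielded both energies and geometries. The closure faces a barrier that comes to 2.7 kcal/mol. The blind guess of 6.5 kcal/mol for the barrier came out 3.8 kcal/mol too high. And where does the step come to rest? The closure carries a -34.8 kcal/mol reaction energy between the minima at either end. One starting conformer lies behind the barrier. The potential approximates ωB97M-V/def2-TZVPD.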